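The forecaster thought of a ring closure in one motion as soon as it saw the two structures. I follow that thought before I let any number in.

I start with what is drawn. Partner A is `C[N-:3][N+:6]#[C:4]C(F)(F)F`, which bears N3, C4 and N6, and partner B is `[CH2:9]=[CH:7]NC(C)=O`, which bears C7 and C9. In partner A the atoms N3, N6 and C4 stand in a row. N3 bears a methyl group and the formal negative charge. N6 bears the formal positive charge. C4 bears the trifluoromethyl group. In partner B the acetamido nitrogen is bonded to C7, and C9 is the methylene end of the double bond. The product is `CC(=O)N[C@H:7]1[CH2:9][C:4](C(F)(F)F)=[N:6][N:3]1C`. To get there, C4-C9 forms and N3-C7 forms. The product ring has five members.

Now the forecaster's reasoning. The forecaster reasoned that the trifluoromethyl group drains electron density from partner A, and that C4 should be its most electrophilic end. It reasoned that the acetamido nitrogen feeds its lone pair into the double bond, so that C9 would carry the highest electron density. The forecaster judged the electronic pairing of the two partners to be good. It thought that partner A would pay only a small price for bending toward the cyclic shape. A low barrier was expected for these reasons. The forecaster argued that C7 could carry some positive character next to the acetamido nitrogen, so that the N3-C7 contact would stay the longer of the two. Both contacts should be long compared with the finished bonds of the product. The forecaster concluded that such long contacts and a low barrier would put the transition state early on the way to the ring.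

I commit to that chain. Now I go through the calculation, one thing at a time.

Geometry comes before energy. At the saddle point the reacting atoms form a ring of five atoms, and the vibrational analysis has a single imaginary frequency of 275i cm-1. I take the carbon-carbon contact. The optimised structure shows a C4-C9 distance of 2.30 Å at the transition state. On this length, the forecast of 2.20 Å for C4-C9 came out 0.10 Å too short, which counts as a hit. For scale, the finished ring has a C4-C9 distance of 1.51 Å at the product end of the path.

Next the nitrogen-carbon contact. Here I find an N3-C7 distance of 2.61 Å at the transition state. The forecast of 2.55 Å for N3-C7 came out 0.06 Å too short, which counts as a hit. In the finished ring the same pair of atoms shows an N3-C7 distance of 1.48 Å at the product end of the path.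

How high is the climb? I need a convention before I name an energy: the level is ωB97M-V/def2-TZVP//B3LYP-D3(BJ)/def2-SVP in the gas phase and the energies are given in electronic energy with zero-point energy, unless something else is named; a barrier is counted from the separated molecules. I split the saddle point into its two bent partners. In that split, the electronic distortion energy of partner A at B3LYP-D3(BJ)/def2-SVP in the gas phase, 10.8 kcal/mol, is larger than that of partner B, 2.1 kcal/mol. Against these costs stands an electronic interaction energy of -13.8 kcal/mol between the two distorted partners at the transition state at B3LYP-D3(BJ)/def2-SVP in the gas phase. At the level of the geometry itself the result is a -1.0 kcal/mol barrier in electronic energy above the separated molecules at B3LYP-D3(BJ)/def2-SVP in the gas phase. The refined energies yield a 5.1 kcal/mol barrier in electronic energy with zero-point energy above the separated molecules at ωB97M-V/def2-TZVP//B3LYP-D3(BJ)/def2-SVP in the gas phase. As to this height, the blind forecast of 10.0 kcal/mol for the barrier in electronic energy with zero-point energy above the separated molecules at ωB97M-V/def2-TZVP//B3LYP-D3(BJ)/def2-SVP in the gas phase came out 4.9 kcal/mol too high. The ring closure ends with a reaction energy of -69.8 kcal/mol in electronic energy with zero-point energy between the separate, relaxed molecules of the two sides at ωB97M-V/def2-TZVP//B3LYP-D3(BJ)/def2-SVP in the gas phase.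

What does the path look like? The path runs in one stage.

How far have the bonds come at the saddle point? One more convention is due: the charges are IAO charges and the bond orders are of Wiberg's kind, in the IAO basis, at B3LYP-D3(BJ)/def2-SVP. For the carbon-carbon bond, C4-C9 stands at 24% of its change in bond order at the transition state. For the nitrogen-carbon bond, N3-C7 stands at 14% of its change in bond order. Over both, the two forming bonds have made 19% of their change in bond order on average. The position of the saddle point on the path is my closing question: the blind forecast that the transition state would be early holds: the saddle point is early.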